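`C[S@@:8]([CH2:4][CH3:2])=[N:3]S(=O)(=O)c1cccc(F)c1`

Start at the sulfur, S8, the reacting centre on the left of the arrow. It carries a methyl group, an ethyl group and a doubly bonded nitrogen, N3, and the drawing fixes its configuration. In the ethyl group, C4 is the carbon on sulfur and C2 is the terminal carbon, the one that holds H2. Counted from sulfur, C4 is the alpha carbon and C2 the beta carbon. N3 has a sulfonyl group on it, and the sulfonyl sulfur bears a benzene ring with one fluorine meta to the point of attachment. The step as drawn is `C[S@@:8]([CH2:4][CH3:2])=[N:3]S(=O)(=O)c1cccc(F)c1>>[CH2:2]=[CH2:4].C[S:8][NH:3]S(=O)(=O)c1cccc(F)c1`. The step drawn here, read from left to right, is a syn elimination of a sulfilimine over five centres, the nitrogen taking the beta hydrogen, giving an alkene and a sulfenamide. One molecule enters and two leave. H2 passes from C2 to N3: the H2-C2 bond breaks and the H2-N3 bond forms. The C4-S8 bond breaks in the same step, which takes the two-carbon piece off sulfur. C2-C4, a single bond in the ethyl group, rises to a double bond, and that pair of carbons leaves as ethene, with two hydrogens on each carbon. The other product holds S8 and N3 in one molecule. The link between them is drawn double on the left and single on the right, and N3 now bears the former H2 beside its sulfonyl group. S8 has two neighbours in that product, the methyl carbon and N3, and the sulfur is no longer a stereocentre as drawn. One level serves throughout, B3LYP-D3(BJ)/def2-SVP, and the energies are electronic; the geometries are those optimised in the gas phase, and a solvent model enters by single-point energies on them; every barrier is taken from the reactant at its lowest located minimum. In the gas phase this step's barrier is 23.1 kcal/mol; in a conductor-like polarizable continuum model of acetonitrile it is 28.0 kcal/mol; the shift with the change of medium is +4.9 kcal/mol. In the class as counted, 75 steps, the barrier shifts by a median of +3.2 kcal/mol, in eight of ten steps by +1.2 kcal/mol to +4.6 kcal/mol; this step is one of the counted; it lies above that span. As for a further step of this class, the barrier in the gas phase plus 3.2 kcal/mol serves as the estimate of the one in the conductor-like model of acetonitrile; the margin on that is 2.0 kcal/mol, the span's greatest distance from the median; the margin takes up the spread of the shift: how near a continuum model comes to a real solvent is another matter; the margin of this class is larger than half of its median shift (2.0 kcal/mol against 3.2 kcal/mol): in eight of ten counted steps the barrier shifts the same way, by +1.2 kcal/mol at one end and +4.6 kcal/mol at the other. With this step's own numbers the rule reads 23.1 kcal/mol plus 3.2 kcal/mol, or 26.3 kcal/mol; computed in the conductor-like model of acetonitrile, the barrier is 28.0 kcal/mol, and that leaves 1.7 kcal/mol, inside the margin; had nothing been added, 4.9 kcal/mol would lie between the two; the margin goes by the span's longer side, so a step past the end that lies nearer the median may still be inside it. With the geometries unchanged, a better level, ωB97M-V/def2-TZVP, gives this step a gas-phase barrier of 35.6 kcal/mol.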